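Which bonds change in the step `C[C:3](=[O:8])[SiH2:4]c1ccccc1F>>C[C:3][O:8][SiH2:4]c1ccccc1F`, how far apart do its barriers lie at two levels of theory on one set of geometries, where does the step stand among its class, and what is to be allowed for on a next step of that class?

C3 is the carbonyl carbon of an acetyl group: it carries a methyl group, the doubly bonded O8 and the silicon atom Si4. Si4 carries C3, two hydrogens and a benzene ring. That ring holds one fluorine, on the ring carbon next to the one bonded to Si4. As drawn, from left to right, this step is a 1,2-shift of silicon from carbon to oxygen in an acylsilane.

The reacting atoms are C3, O8 and Si4, and in the reactant O8 is joined to Si4 only through C3. Three bonds change among these three atoms. Si4-C3 breaks. Si4-O8 forms. C3-O8 drops to a single bond. The methyl group stays on C3, and the two hydrogens and the aryl ring stay on Si4. The six ring carbons and the fluorine take part in none of the bond changes, and both sides of the step are neutral as drawn. What is new in the product `C[C:3][O:8][SiH2:4]c1ccccc1F` is the oxygen bridge between C3 and Si4, and C3 now bears the methyl group and O8 alone, a carbon with two neighbours.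

The geometries come from B3LYP-D3(BJ)/def2-SVP; the barriers, electronic energies in the gas phase, count from the reactant at its lowest located minimum. This step's barrier is 36.9 kcal/mol at B3LYP/def2-SVP and 37.7 kcal/mol at B3LYP-D3(BJ)/def2-SVP: it moves by +0.8 kcal/mol. In its class, 81 steps computed alike, the same change comes to +1.3 kcal/mol in the median and to between +0.6 kcal/mol and +2.1 kcal/mol in eight of ten: this step lies inside that span. The barrier at B3LYP/def2-SVP with the class's median added came within 0.8 kcal/mol of the barrier at B3LYP-D3(BJ)/def2-SVP in eight of ten or more of these steps: allow for as much on a next step of the class. For this step too the sum came within the allowance: 38.2 kcal/mol, 0.5 kcal/mol from its barrier at B3LYP-D3(BJ)/def2-SVP; with nothing added the two barriers lie 0.8 kcal/mol apart; this step is one of the 81 steps counted.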